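How far along its path does the saddle point of this step lie, and does the step go with the others of its class?

Let us begin at the reactant end of the path, before any bond has started to change. The step as drawn is `C[c:8]1[n:3][n:6][cH:11][n:2][n:10]1.CCS[CH:4]=[CH2:9]>>CCS[C@H:4]1[C@:8]2(C)[N:3]=[N:6][C@@H:11]([N:2]=[N:10]2)[CH2:9]1`. As drawn, from left to right, this step is a Diels-Alder reaction of an azine with an alkene.

Take the two molecules on the left one at a time. The azine `C[c:8]1[n:3][n:6][cH:11][n:2][n:10]1` is a six-membered ring of four nitrogens and two carbons. Going round it, the atoms run C8, N3, N6, C11, N2, N10, and then back to C8. Two nitrogens link C8 to C11 along each way round the ring. Each ring carbon therefore has two nitrogen neighbours: C8 has N3 and N10, and C11 has N6 and N2. These two carbons are the reacting atoms of the azine, and they differ in what they carry: C8 bears a methyl group, and C11 bears a hydrogen.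

The alkene `[CH2:9]=[CH:4]SCC` has its double bond between C4 and C9. C4 bears one hydrogen and the sulfur of an ethylthio group, so the sulfur stands directly on a reacting atom. C9 is a methylene end, with two hydrogens and no other group.

Now read across the arrow. Two new bonds form. C8-C4 closes between the carbon with the methyl group and the carbon with the sulfur. C11-C9 closes between the ring carbon with the hydrogen and the methylene end. Nothing breaks as drawn, and each remaining change is one of bond order. C4-C9 drops to a single bond. In the old ring, C8-N3, C8-N10, N2-C11 and N6-C11 each drop to a single bond, while N3-N6 and N10-N2 each rise to a double bond.

On the right stands `CCS[C@@H:4]1[CH2:9][C@H:11]2[N:6]=[N:3][C@:8]1(C)[N:10]=[N:2]2`. C8 and C11 are now bridgeheads, joined by three bridges of two atoms each: one through N3 and N6, one through N10 and N2, and one through C4 and C9. Any two of these bridges, with the two bridgeheads, make a six-membered ring. C8 keeps its methyl group, C11 its hydrogen and C4 its ethylthio group, and C9 keeps its two hydrogens. C4 and C8 are now neighbours, so the ethylthio group and the methyl group stand on adjacent carbons.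

How far a bond has come means the share that it has made of its change in Wiberg bond order between the path's two ends; energies are electronic, at B3LYP-D3(BJ)/def2-SVP, in the gas phase, counted from the complex of the two partners. This step's barrier is 17.9 kcal/mol and its reaction energy -11.6 kcal/mol. The saddle point has C8-C4 at 2.41 Å (bond order 0.24) and C11-C9 at 1.94 Å (bond order 0.50). On the mean the two forming bonds have come 39% of their way at the saddle point; the 210 steps of its class computed alike show a median of 42%, eight of ten between 39% and 44%: this step lies at the lower edge of that span, within a point of its end. Cut in two at their median reaction energy, -7.0 kcal/mol, these steps part so: the more downhill half has its saddle points at a median of 41%, the other half at 43%: in this class the bonds have come less far at the saddle points of the more downhill steps; this step is of the more downhill half. From class to class: of the 87 classes computed alike, the third whose median reaction energies are the most downhill (-107.9 kcal/mol to -31.5 kcal/mol) has its classes' saddle points at a median of 27%, the middle third 39%, the third at the uphill end (-9.5 kcal/mol to +39.7 kcal/mol) 51%; this step's class, at -7.0 kcal/mol, is of the last third; for related steps textbooks know this direction, the more downhill the earlier the saddle point, as the Hammond postulate. In this step's class the bonds have come within 3 points of the class's median in eight of ten or more of the steps: so much to allow for on a next step of the class; less far the more downhill that next step is. At the more reliable ωB97M-V/def2-TZVP the median reaction energy for this step's class would be about -13 kcal/mol in place of -7.0 kcal/mol.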